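The bonds to make and break in `C/[N+:10]([CH2-:2])=[CH:3]/[C:4](C)=[O:6].C[C:7]#[CH:1]>>C[N:10]1[CH2:2][C:7](C)=[CH:1][C@H:3]1[C:4](C)=[O:6]` come to two to make, C3-C1 and C2-C7, and none to break. As drawn, from left to right, this step is a 1,3-dipolar cycloaddition of an azomethine ylide to an alkyne. The azomethine ylide `[CH2-:2]/[N+:10](C)=[CH:3]\[C:4](C)=[O:6]` has its reacting ends on either side of N10, which carries a formal positive charge and a methyl group. C2 is a methylene end with a formal negative charge. C3 is joined to N10 by a double bond and bears one hydrogen and the carbonyl carbon C4, which holds O6 and another methyl group. The alkyne `[CH:1]#[C:7]C` has C1 as its terminal carbon, with one hydrogen, and C7 as its inner carbon, with a methyl group. The drawing joins the carbonyl-bearing C3 to the hydrogen-bearing C1, and the methylene end C2 to the methyl-bearing C7. The product `C[C:4](=[O:6])[C@@H:3]1[CH:1]=[C:7](C)[CH2:2][N:10]1C` has a new five-membered ring of N10, C2, C7, C1 and C3, and it carries no formal charges. In that ring the triple bond C1-C7 has become a double bond, N10 and C3 are joined by a single bond, and C3 is a stereocentre bearing one hydrogen and C4. The two barriers are taken from the separated molecules; one level serves throughout, B3LYP-D3(BJ)/def2-SVP, for geometries and harmonic frequencies too; free energies are for ideal gases at 1 atm each, 298.15 K; in this class two molecules meet at the saddle point. A Gibbs free energy of activation adds to the electronic barrier the changes in zero-point energy, thermal enthalpy and, times minus the temperature, entropy. The electronic barrier of this step, 5.4 kcal/mol, becomes 17.7 kcal/mol in free energy: the correction amounts to +12.3 kcal/mol. By itself the entropy term is +11.7 kcal/mol: two molecules that moved freely are one unit at the saddle point, and that motion is now vibration. 56 steps counted for the class: a median correction of +12.9 kcal/mol, four in five between +12.0 kcal/mol and +14.0 kcal/mol; this step's correction lies inside that range. On a further step of the class add 12.9 kcal/mol to the electronic barrier and keep a margin of 1.1 kcal/mol: that held in at least four of five counted steps. Tried on this step: 5.4 kcal/mol and 12.9 kcal/mol add up to 18.3 kcal/mol; the calculation gives 17.7 kcal/mol: 0.6 kcal/mol off, inside the margin.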